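How far along its path does the saddle point of this step lie, and where does that place it among the steps of its class?

At the reactant end of the path, before any bond has started to change, the molecule is the open chain `C=CCOC/C=C(/C=C)c1ccncc1`, and the whole step, with labels on the reacting atoms, is `c1cc(/[C:2](=[CH:9]\COC[CH:6]=[CH2:4])[CH:1]=[CH2:5])ccn1>>c1cc([C:2]2=[CH:1][CH2:5][CH2:4][C@@H:6]3COC[C@@H:9]32)ccn1`. As drawn, from left to right, this step is an intramolecular Diels-Alder reaction.

The answer starts with the atoms of the reactant. Its chain holds three carbon-carbon double bonds: C1-C5, C9-C2 and C6-C4. The first two of these are joined through the single bond C2-C1, and that gives the diene, which runs C5, C1, C2, C9. The third double bond, C6-C4, is the dienophile. Both components belong to one molecule: a tether of three atoms, a methylene, the ether oxygen and a second methylene, links C9 to C6.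

Next come the groups at the reacting atoms. C2, an inner carbon of the diene, bears the pyridine ring, attached through the ring carbon opposite the nitrogen. C1, the other inner carbon, carries one hydrogen. C5, at one end of the diene, is a methylene end with no further group. C9, at the other end, carries one hydrogen and a methylene of the tether. On the dienophile, C6 carries one hydrogen and the other methylene of the tether, and C4 is a methylene end with no further group.

Now the bonds. Two bonds form, C9-C6 and C5-C4. C2-C1 rises to a double bond. C9-C2 drops to a single bond, C1-C5 drops to a single bond, and C6-C4 drops to a single bond. No bond breaks outright, and no bond of the pyridine ring or of the tether changes.

The product is `[CH:1]1=[C:2](c2ccncc2)[C@H:9]2COC[C@H:6]2[CH2:4][CH2:5]1`. It has a six-membered carbocycle fused to a five-membered ring that holds the ether oxygen. The carbocycle runs C2, C1, C5, C4, C6, C9, and the two rings share C6 and C9. The pyridine ring stays on C2, which is now an alkene carbon of the carbocycle.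

A bond's progress is the share made of its change in Wiberg bond order from end to end of the path; the energies, electronic, in the gas phase, at B3LYP-D3(BJ)/def2-SVP, count from the minimum at the reactant end of the path. The barrier comes to 18.8 kcal/mol, the reaction energy to -42.4 kcal/mol. The saddle point in numbers: C9-C6 2.33 Å (bond order 0.31) and C5-C4 2.19 Å (bond order 0.39). There the two forming bonds have come 34% of their way on the mean; in its class, 166 steps computed alike, the median is 35% and eight of ten lie between 33% and 38%: this step lies at the lower edge of that span, within a point of its end. Up to a reaction energy of -36.3 kcal/mol, their median, these steps make up the more downhill half, with saddle points at a median of 34%; the other half at 37%: in this class the bonds have come less far at the saddle points of the more downhill steps; this step is of the more downhill half. Taken class by class, 87 classes computed alike: the classes' saddle points lie at a median of 27% in the third with the most downhill median reaction energies (-107.9 kcal/mol to -31.5 kcal/mol), 39% in the middle third, 51% in the third at the uphill end (-9.5 kcal/mol to +39.7 kcal/mol); this step's class, at -36.3 kcal/mol, belongs to the first third; for related steps textbooks know this direction, the more downhill the earlier the saddle point, as the Hammond postulate. Within 3 points of the median of this step's class: there lie eight of ten or more of its steps, and so much a next step of the class has to allow for; less far the more downhill that next step is.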